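For `O=c1o[cH:6][cH:5][cH:1][c:7]1C(F)(F)F.C[C:2]#[C:9]C=O>>C[C:2]1=[C:9](C=O)[C@@:7]2(C(F)(F)F)C(=O)O[C@@H:6]1[CH:5]=[CH:1]2`, which bonds have to change, and how far does the barrier depend on the calculation behind it?

Two bonds have to be made, C7-C9 and C6-C2, and the remaining changes are changes of bond order. As drawn, from left to right, this step is a Diels-Alder reaction of a 2-pyrone with an alkyne.

Start with the pyrone, `O=c1o[cH:6][cH:5][cH:1][c:7]1C(F)(F)F`. It is a six-membered ring of five carbons and one oxygen. Going round from the ring oxygen, we meet C6, C5 and C1, each bearing one hydrogen, then C7, which carries the trifluoromethyl group, and then the unlabelled carbonyl carbon, which closes the ring back to the oxygen. Drawn with localised double bonds, the ring has its diene along C6, C5, C1 and C7: C5-C6 and C7-C1 are double bonds, and C1-C5 is the single bond between them. One end of this diene, C6, is bonded to the ring oxygen. The other end, C7, is bonded to the carbonyl carbon.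

The alkyne, `C[C:2]#[C:9]C=O`, has its triple bond at C9-C2. C2 bears a methyl group and C9 bears an aldehyde group. Each end of the diene is joined to one end of the alkyne: C7 to C9 and C6 to C2. C9-C2 drops to a double bond, C5-C6 and C7-C1 each drop to a single bond, and C1-C5 rises to a double bond.

The product, `C[C:2]1=[C:9](C=O)[C@:7]2(C(F)(F)F)[CH:1]=[CH:5][C@H:6]1OC2=O`, has a new six-membered carbon ring made of C7, C9, C2, C6, C5 and C1, and the carbonyl carbon and ring oxygen now form a bridge across it between C7 and C6. C7 now bears four carbons, and C6 bears hydrogen, oxygen and two carbons.

Electronic energies in the gas phase, barriers from the separated molecules; both levels on geometries from B3LYP-D3(BJ)/def2-SVP.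

This step's barrier is 19.6 kcal/mol at B3LYP-D3(BJ)/def2-SVP and 23.2 kcal/mol at B3LYP-D3(BJ)/def2-TZVP: it moves by +3.6 kcal/mol.

Eight of ten of the 77 steps of its class computed alike show a move between +3.1 kcal/mol and +4.6 kcal/mol, with a median of +3.7 kcal/mol: this step lies inside that span.

The barrier at B3LYP-D3(BJ)/def2-SVP with the class's median added came within 0.9 kcal/mol of the barrier at B3LYP-D3(BJ)/def2-TZVP in eight of ten or more of these steps: allow for as much on a next step of the class.

For this step too the sum came within the allowance: 23.3 kcal/mol, 0.1 kcal/mol from its barrier at B3LYP-D3(BJ)/def2-TZVP; without the median added the miss is 3.6 kcal/mol; this step is itself among the 77 steps counted.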